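`[H]/[N:7]=[N:8]/[CH:3]=[CH:9]/C(O)[CH2:6]C`

We begin with the ring of six reacting atoms at the saddle point, H6, C6, C9, C3, N8 and N7, in the step `[H]/[N:7]=[N:8]/[CH:3]=[CH:9]/C(O)[CH2:6]C>>C[CH:6]1C(O)[CH:9]1/[CH:3]=[N:8]\[NH2:7]`. Let us read the two ends on the board. On the left we have an open chain: N7 carries its hydrogen and a double bond to N8, N8 is joined to C3, and C3 has a double bond to C9. C9 is joined to the carbon bearing the hydroxyl group, and that carbon to C6, which bears a methyl group and H6. On the right C6 and C9 are bonded, so a three-membered ring closes, with the hydroxyl-bearing carbon as its third member. Two bonds form, C6-C9 and N7-H6, and one breaks, C6-H6. N8-N7 drops to a single bond, C3-C9 drops to a single bond, and C3-N8 rises to a double bond.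

The saddle point and the minima on both sides are optimised at B3LYP-D3(BJ)/def2-SVP. Every other level we use is a single point on those structures. That leaves us three questions. How high is the saddle point? What separates the two ends? And how far do those numbers differ from level to level?

We fix our ground rules: what follows is electronic energy at B3LYP-D3(BJ)/def2-SVP in the gas phase wherever nothing else is named, with each barrier counted from the minimum at the reactant end of the path. The calculation gives a barrier in electronic energy above the minimum at the reactant end of the path at B3LYP-D3(BJ)/def2-SVP in the gas phase that comes to 47.0 kcal/mol. For the two ends we write down a reaction energy of 0.1 kcal/mol in electronic energy between the minima at the two ends of the path at B3LYP-D3(BJ)/def2-SVP in the gas phase.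

We turn to M06-2X/def2-TZVP. What does the saddle point come to there? Single points on the same structures yield a barrier in electronic energy above the minimum at the reactant end of the path at M06-2X/def2-TZVP//B3LYP-D3(BJ)/def2-SVP in the gas phase that comes to 49.9 kcal/mol. In electronic energy in the gas phase, the change from B3LYP-D3(BJ)/def2-SVP to M06-2X/def2-TZVP//B3LYP-D3(BJ)/def2-SVP raises the barrier, counted from the minimum at the reactant end of the path, by 2.9 kcal/mol. And what separates the two ends now? On the board goes a reaction energy of -2.3 kcal/mol in electronic energy between the minima at the two ends of the path at M06-2X/def2-TZVP//B3LYP-D3(BJ)/def2-SVP in the gas phase.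

Next comes ωB97M-V/def2-TZVP, with the same questions. For the saddle point we write a barrier in electronic energy above the minimum at the reactant end of the path at ωB97M-V/def2-TZVP//B3LYP-D3(BJ)/def2-SVP in the gas phase that comes to 50.6 kcal/mol. In electronic energy in the gas phase, the change from B3LYP-D3(BJ)/def2-SVP to ωB97M-V/def2-TZVP//B3LYP-D3(BJ)/def2-SVP raises the barrier, counted from the minimum at the reactant end of the path, by 3.6 kcal/mol. Our final entry on the board is a reaction energy of 0.1 kcal/mol in electronic energy between the minima at the two ends of the path at ωB97M-V/def2-TZVP//B3LYP-D3(BJ)/def2-SVP in the gas phase.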